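Start with what sits on the reacting atoms. The azide `N#CC[N:3]=[N+:7]=[N-:2]` carries a cyanomethyl group on N3, while the other end of the azide unit, N2, bears nothing and is drawn with the negative charge; the central N7 is drawn positive. The alkyne `C[C:4]#[C:5]C#N` has a methyl group on C4 and a cyano group on C5. In the product `C[c:4]1[n:3](CC#N)[n:7][n:2][c:5]1C#N` the substituted nitrogen N3 is attached to the methyl-bearing carbon C4, and the free end N2 is attached to the cyano-bearing carbon C5.

Two bonds are new in the drawing: N3-C4 forms and N2-C5 forms. They close a ring of five atoms, and the reacting atoms form a ring of five atoms at the transition state as well. The drawn triple bond of the alkyne ends up as a ring bond of the triazole, with both of its substituents still in place.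

For somebody planning this cycloaddition the practical question is plain: how high is the barrier? A second question stands right next to it: does that figure stay put when the same saddle point is evaluated with another method, or in a model of a solvent?

To quote any energy a convention is needed, and here the level is ωB97M-V/def2-TZVP//B3LYP-D3(BJ)/def2-SVP in the gas phase and the energies are given in electronic energy, unless something else is named; a barrier is counted from the separated molecules. With that settled, the climb to the saddle point comes out as a barrier of 20.4 kcal/mol in electronic energy above the separated molecules at ωB97M-V/def2-TZVP//B3LYP-D3(BJ)/def2-SVP in the gas phase.

Now the method. On a side-by-side view, keeping the structures of the saddle point and of the minima on both sides as B3LYP-D3(BJ)/def2-SVP gave them, the barrier in electronic energy above the separated molecules in the gas phase is 15.6 kcal/mol at B3LYP-D3(BJ)/def2-SVP, 14.8 kcal/mol at B3LYP-D3(BJ)/6-31G(d), 20.5 kcal/mol at ωB97X-D/6-311+G(d,p) and 20.4 kcal/mol at ωB97M-V/def2-TZVP. Each can also be set against the method that produced the geometries. On changing only the basis set, going from B3LYP-D3(BJ)/def2-SVP to B3LYP-D3(BJ)/6-31G(d)//B3LYP-D3(BJ)/def2-SVP, in electronic energy in the gas phase, moves the barrier, counted from the separated molecules, by 0.8 kcal/mol, which counts as about the same. On changing the functional too, going from B3LYP-D3(BJ)/def2-SVP to ωB97X-D/6-311+G(d,p)//B3LYP-D3(BJ)/def2-SVP, in electronic energy in the gas phase, raises the barrier, counted from the separated molecules, by 4.9 kcal/mol.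

What do the solvent models do to the same quantity? For toluene, going from the gas phase to a conductor-like polarizable continuum model of toluene at B3LYP-D3(BJ)/def2-SVP, in electronic energy, moves the barrier, counted from the separated molecules, by 0.0 kcal/mol, which counts as about the same. With the other treatment of the same solvent, going from the gas phase to the SMD (solvation model based on density) continuum model of toluene at B3LYP-D3(BJ)/def2-SVP, in electronic energy, moves the barrier, counted from the separated molecules, by 0.5 kcal/mol, which counts as about the same. Turning to acetonitrile, going from the gas phase to a conductor-like polarizable continuum model of acetonitrile at B3LYP-D3(BJ)/def2-SVP, in electronic energy, moves the barrier, counted from the separated molecules, by 0.4 kcal/mol, which counts as about the same. Finally, going from the gas phase to the SMD (solvation model based on density) continuum model of acetonitrile at B3LYP-D3(BJ)/def2-SVP, in electronic energy, lowers the barrier, counted from the separated molecules, by 1.3 kcal/mol.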